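Notes to self on this step: `C[N:5](C)[C:9][CH2:2]C1CCCC1>>C[N:5](C)/[CH:9]=[CH:2]/C1CCCC1`. Bond to make: H2-C9. Bond to break: H2-C2. As drawn, from left to right, this step is a 1,2-shift of hydrogen in a singlet carbene.

Reactant first, read along the chain: two methyl groups on N5, N5 bonded to C9, C9 bonded to C2, C2 bonded to a cyclopentyl ring. C9 is the carbene carbon. As drawn it has two neighbours, N5 and C2, and carries no hydrogen. The molecule has no formal charge. C2 is a saturated carbon with four bonds: one to C9, one to a ring carbon, one to H2, and one to a second hydrogen. That second hydrogen stays on C2 on both sides of the arrow.

So the reacting atoms are C9, C2 and H2, and H2 passes between the two neighbouring carbons. C2-C9 rises to a double bond. N5 stands directly on the carbene carbon, and N5-C9 is drawn as a single bond on both sides. The two methyl groups stay on N5. The cyclopentyl ring has five carbons, all saturated, and it is the one carbon substituent on C2. None of its bonds is among those that change.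

The product is an enamine, an isomer of the reactant. New in it are the H2-C9 bond and the C2-C9 double bond. C9 now bears N5 and the former H2, C2 bears the ring and one hydrogen, and N5 and the ring are drawn trans across the double bond.

Both barriers are electronic energies in the gas phase, counted from the reactant at its lowest located minimum, on geometries from B3LYP-D3(BJ)/def2-SVP. Between B3LYP-D3(BJ)/def2-SVP and ωB97M-V/def2-TZVP this step's barrier moves by +2.0 kcal/mol: from 28.8 kcal/mol to 30.8 kcal/mol. For that change the class's median is +0.8 kcal/mol over 117 steps computed alike; eight of ten lie between -0.7 kcal/mol and +2.2 kcal/mol; this step lies inside that span. The barrier at B3LYP-D3(BJ)/def2-SVP with the class's median added came within 1.5 kcal/mol of the barrier at ωB97M-V/def2-TZVP in eight of ten or more of these steps: allow for as much on a next step of the class. On this step itself 28.8 kcal/mol with the median added gives 29.6 kcal/mol, 1.2 kcal/mol from the 30.8 kcal/mol at ωB97M-V/def2-TZVP: within that allowance; with nothing added the two barriers lie 2.0 kcal/mol apart; this step is one of the 117 steps counted.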